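How much does the barrier of this step depend on the level of theory I pick?

Good question, and we begin with the bonds that have to be made and broken, in the step as drawn: `COc1cccc([C@H:7]([F:9])[CH2:3][SiH3:8])c1>>COc1cccc([CH:7]=[CH2:3])c1.[F:9][SiH3:8]`. On the left, C7 carries F9 and is joined to C3, and C3 carries the silyl group through Si8. Reading across to the right, the Si8-F9 bond forms, the Si8-C3 bond breaks and the C7-F9 bond breaks. That makes one new bond and two lost ones. C3-C7 rises to a double bond, and the ring with its methoxy group is drawn alike on both sides. F9 and Si8 end up together in one small molecule, while C3 and C7 remain on the ring as its two-carbon chain.

The step drawn here, read from left to right, is a four-centre beta-elimination of a 2-substituted ethylsilane.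

So there are three things to ask of this one saddle point. How high does it stand above the reactant? What does the reaction energy come to? And how far do these numbers differ from one level to another?

The saddle point and the minima on both sides were optimised at B3LYP-D3(BJ)/def2-SVP in gas phase, and every other level is a single point on those geometries. The level here is B3LYP-D3(BJ)/def2-SVP in the gas phase and the kind of energy electronic energy, save where another is named; a barrier is measured from the reactant at its lowest located minimum.

Starting from the geometries' own level, the calculation gives a 31.6 kcal/mol barrier above the reactant at its lowest located minimum, in electronic energy at B3LYP-D3(BJ)/def2-SVP in the gas phase. For the step as a whole we have a reaction energy of -8.9 kcal/mol between the separate, relaxed molecules of the two sides, in electronic energy at B3LYP-D3(BJ)/def2-SVP in the gas phase.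

Now stay with the same basis set and take the next level. There the climb comes out as a 30.9 kcal/mol barrier above the reactant at its lowest located minimum, in electronic energy at B3LYP/def2-SVP//B3LYP-D3(BJ)/def2-SVP in the gas phase. Over the whole step, this gives a reaction energy of -14.9 kcal/mol between the separate, relaxed molecules of the two sides, in electronic energy at B3LYP/def2-SVP//B3LYP-D3(BJ)/def2-SVP in the gas phase. How far apart are the two barriers? From B3LYP-D3(BJ)/def2-SVP to B3LYP/def2-SVP//B3LYP-D3(BJ)/def2-SVP the barrier, counted from the reactant at its lowest located minimum, moves by 0.7 kcal/mol, which counts as about the same; both barriers are in electronic energy in the gas phase.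

One more level remains, and it differs from the geometries' own level in both functional and basis set. Its single point yields a 33.4 kcal/mol barrier above the reactant at its lowest located minimum, in electronic energy at ωB97X-D/6-311+G(d,p)//B3LYP-D3(BJ)/def2-SVP in the gas phase. For the whole step it yields a reaction energy of -8.4 kcal/mol between the separate, relaxed molecules of the two sides, in electronic energy at ωB97X-D/6-311+G(d,p)//B3LYP-D3(BJ)/def2-SVP in the gas phase. And the distance from the starting level? From B3LYP-D3(BJ)/def2-SVP to ωB97X-D/6-311+G(d,p)//B3LYP-D3(BJ)/def2-SVP the barrier, counted from the reactant at its lowest located minimum, rises by 1.8 kcal/mol; both barriers are in electronic energy in the gas phase.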